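`[H]/[C-:5]=[N+:8](\N)C(=C)C.[CH4:7]`

On seeing the structures, the forecaster thought of a carbene meeting methane. The forecaster reasoned that the ylide drawing could equally be read as a singlet carbene at C5 with N8 beside it. It reasoned that the lone pair on N8 would feed the empty orbital on C5 and would weaken the electrophilic side of that carbon. The forecaster argued that the usual opening move of an insertion should then be weakened, and it thought that methane would offer no help of its own. From this the forecaster expected a high climb above the complex. The forecaster pictured the hydrogen moving toward C5 while the bond to its old carbon would stretch considerably, and it pictured the methyl fragment swinging over only afterwards. The breaking bond should then be stretched well past its normal length at the saddle point, and the new carbon-carbon contact should still be long. The forecaster judged that the stabilization from nitrogen would have to be given up and that a strong nonpolar bond would have to be broken. It concluded that the transition state would be late.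

Let us put the drawn structures on the board before we ask for any number. To fix the names, partner A is `[H]/[C-:5]=[N+:8](\N)C(=C)C`, which bears C5 and N8, and partner B is `[CH4:7]`, which bears H7 and C7. In the product, C5 carries both the former H7 and the methyl carbon C7. Two new bonds are made, C5-H7 forms and C5-C7 forms, and one old bond, C7-H7, breaks. The three reacting atoms C5, H7 and C7 make a ring of three atoms at the transition state. N8 is drawn with a positive charge on the reactant side and neutral in the product.

Now we go to the geometry of the saddle point. The calculation gives 1.20 Å for C5-H7 and 2.29 Å for C5-C7 and 1.46 Å for C7-H7 at the transition state. For reference on the methane side, the calculation gives C7-H7 at 1.10 Å at the reactant end of the path. At the other end we find C5-C7 at 1.53 Å at the product end of the path.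

How far has each bond come? For what follows, charges are IAO charges and bond orders are Wiberg bond orders in the IAO basis, at B3LYP-D3(BJ)/def2-SVP. On the hydrogen side, C5-H7 has made 68% of its change in bond order at the transition state, and C7-H7 has made 69% of its change in bond order. On the carbon side, C5-C7 has made 53% of its change in bond order. As a comparison of the two forming bonds, at the transition state, C5-H7 is further along than C5-C7. The bond to nitrogen appears in the calculation as C5-N8 with a bond order of 1.29 at the transition state. As for the motion across the saddle point, of the stretching of the three forming and breaking bonds in the imaginary mode, C7-H7 makes up 80%.

Next we ask how high the saddle point stands. For the convention, energies are given in electronic energy at ωB97M-V/def2-TZVP//B3LYP-D3(BJ)/def2-SVP in the gas phase, unless something else is named, and a barrier is counted from the complex of the two partners. The calculation gives a barrier of 30.2 kcal/mol in electronic energy above the complex of the two partners at ωB97M-V/def2-TZVP//B3LYP-D3(BJ)/def2-SVP in the gas phase. For the whole step it gives a reaction energy of -51.9 kcal/mol in electronic energy between the minima at the two ends of the path at ωB97M-V/def2-TZVP//B3LYP-D3(BJ)/def2-SVP in the gas phase.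

Where does the cost sit between the two molecules? In the calculation, the electronic distortion energy of partner B at B3LYP-D3(BJ)/def2-SVP in the gas phase, 29.3 kcal/mol, is larger than that of partner A, 4.5 kcal/mol.

We can now go through the items one at a time. On the barrier: the blind forecast of 40.0 kcal/mol for the barrier in electronic energy above the complex of the two partners at ωB97M-V/def2-TZVP//B3LYP-D3(BJ)/def2-SVP in the gas phase came out 9.8 kcal/mol too high. On the carbon-carbon distance: the blind forecast of 2.25 Å for C5-C7 at the transition state came out 0.04 Å too short, which counts as a hit. On the breaking bond of methane: the forecast of 1.40 Å for C7-H7 came out 0.06 Å too short, which counts as a hit. On the position of the saddle point: the blind forecast that the transition state would be late holds: the saddle point is late.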